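Read the drawing first: `CC(c1ccc(cc1)NC(C(C)(C)[C@H]1C(=O)OC(C[N:2]1CC)(C)C)=O)C.c1c(ccc(c1)[CH2:5][Br:4])F>>CC[N@@+:2]1([CH2:5]c2ccc(F)cc2)CC(C)(C)OC(=O)[C@@H]1C(C)(C)C(=O)Nc1ccc(C(C)C)cc1.[Br-:4]`. N2 sits in the substrate's ring and carries an ethyl group. One of its ring neighbours is a methylene. The other is a ring carbon that bears the ester carbonyl and a side chain. That side chain is a carbon with two methyl groups, joined to an amide whose nitrogen bears an isopropylphenyl ring. The substrate's ring has six atoms, one of them an oxygen. C5 is a methylene carbon between Br4 and a para-fluorophenyl ring.

Which bonds change? N2-C5 forms and C5-Br4 breaks. In the products N2 has four carbon neighbours and a positive charge, and bromine is a bromide ion.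

The change drawn is a displacement of halide from an alkyl halide by a tertiary amine.

What should one expect from these structures? The forecaster reasoned that two neutral partners must separate charge in this step, and that the benzylic position and the bromide leaving group should help. The groups around N2 were expected to raise the barrier and keep the forming bond long, since the nitrogen could not approach C5 as closely as a small amine would. The forecaster thought the amide hydrogen could reach the leaving bromide and bring the barrier down. The forecaster pictured C5-Br4 well stretched at the saddle point.

How far apart are the reacting atoms at the saddle point? The optimised structure has 2.06 Å for N2-C5 and 2.70 Å for C5-Br4 at the saddle. For scale, the calculation finds a C5-Br4 distance of 1.95 Å at the path's reactant end and N2-C5 at 1.54 Å at the product end of the path. The blind forecast of 2.10 Å for N2-C5 at the saddle is 0.04 Å longer than the calculated value. On the leaving side, the guess of 2.52 Å for C5-Br4 is 0.18 Å shorter than the calculated value.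

How much bonding do these two contacts carry? GFN2-xTB gave charges and Wiberg bond orders. On that scale the computed structure shows a bond order of 0.34 for N2-C5 at the transition state beside a bond order of 0.41 for C5-Br4.

Which partner gives up electrons? The substrate has given up charge at the transition state, and the fluorobenzyl bromide has taken up charge at the transition state.

How high is the climb to this structure? The neural network potential OrbMol v2 supplied both energies and geometries. The measure is gas-phase electronic energy, from the complex of the two partners, unless said otherwise. The computation yields a barrier of 38.2 kcal/mol. The blind forecast of 20.0 kcal/mol for the barrier lies 18.2 kcal/mol under the calculated value. The barrier is that of one initial conformer. The potential approximates ωB97M-V/def2-TZVPD.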